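`Fc1ccc([C:6]#[N+:3][CH2-:9])cc1.COB(OC)[C:8]#[CH:1]`

I have two bonds to make, C6-C8 and C9-C1, in `Fc1ccc([C:6]#[N+:3][CH2-:9])cc1.COB(OC)[C:8]#[CH:1]>>COB(OC)[C:8]1=[CH:1][CH2:9][N:3]=[C:6]1c1ccc(F)cc1`. No bond has to break outright. I take the left side atom by atom. C6 carries the fluorophenyl ring and a triple bond to N3. N3 bears the positive charge. Its neighbour C9 is a methylene end and bears the negative charge. In the other partner, C8 carries the boron with its two methoxy groups and a triple bond to C1. C1 carries one hydrogen.

Now the right side. C6 is double-bonded to N3, and C8 is double-bonded to C1. C8-C1 is drawn triple on the left and double on the right. The boron stays on C8, and the fluorophenyl ring stays on C6. I walk round the new ring: C8 to C1, C1 to C9, C9 to N3, N3 to C6, C6 back to C8. The drawn product holds a five-membered ring. I commit to that reading.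

The step drawn here, read from left to right, is a 1,3-dipolar cycloaddition of a nitrile ylide to an alkyne.

The drawing takes me this far, and from here I need the calculation. The level is B3LYP-D3(BJ)/def2-SVP in the gas phase and the energies are given in electronic energy, unless something else is named; a barrier is counted from the complex of the two partners. By bond order is meant the Wiberg bond order in the IAO basis, by charge the IAO charge.

Where does the transition state lie? The transition state is reached at 21% of the stretch of the path in which the bonds change. How far have the bond changes come there? Judged by how far the bond changes have come at the transition state, 19% on average (under 40% early, over 60% late), the transition state is early; the per cent of the stretch says where it lies on the way, which is another measure. Now I read C6-C8 and C9-C1 at that point. 21% into the stretch of the path in which the bonds change, the electronic energy at B3LYP-D3(BJ)/def2-SVP in the gas phase stands at 6.3 kcal/mol above the complex of the two partners; C6-C8 is 2.65 Å long (bond order 0.14), C9-C1 is 2.25 Å long (0.28).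

How high is the barrier? The computed answer is a barrier of 6.3 kcal/mol above the complex of the two partners, in electronic energy at B3LYP-D3(BJ)/def2-SVP in the gas phase. Beside it stands a barrier of 8.2 kcal/mol above the complex of the two partners, in electronic energy at ωB97M-V/def2-TZVP//B3LYP-D3(BJ)/def2-SVP in the gas phase.

I move on to the question of sequence. Do the two bonds change together or one after the other? Along the path C9-C1 changes before C6-C8. At what points is each bond half changed? C9-C1 is half changed at 32% of the stretch of the path in which the bonds change, and C6-C8 is half changed at 63% of that stretch. The path has a single stage.

I go on along the path and read C6-C8 and C9-C1 once more. 99% into the stretch of the path in which the bonds change, the electronic energy at B3LYP-D3(BJ)/def2-SVP in the gas phase stands at 56.1 kcal/mol below the complex of the two partners; C6-C8 is 1.64 Å long (bond order 0.96), C9-C1 is 1.50 Å long (1.02). From the point at 99% of that stretch the energy has 22.6 kcal/mol yet to fall to the minimum at the product end of the path. The calculation gives a -78.7 kcal/mol reaction energy between the minima at the two ends of the path, in electronic energy at B3LYP-D3(BJ)/def2-SVP in the gas phase.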